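What has to happen to the bonds in `CCOC[C@@:6]1([Cl:1])[N:3]=[N:4]1>>CCOC[C:6][Cl:1].[N:3]#[N:4]`, and what does its barrier come to in two kinds of calculation?

C6-N3 and C6-N4 are the two bonds that have to break, and no bond between a new pair of atoms has to be made. As drawn, from left to right, this step is a loss of dinitrogen from a diazirine to a carbene. The step has one reactant and two products, so one molecule becomes two.

Start with the reactant, `CCOC[C:6]1([Cl:1])[N:3]=[N:4]1`, which holds a three-membered ring of one carbon and two nitrogens. C6 is the ring carbon, and N3 and N4 are the ring nitrogens, joined to each other by a double bond as drawn. Outside the ring, C6 carries two substituents: the chlorine Cl1 and an ethoxymethyl group, whose methylene carbon is the atom attached to C6. That methylene carbon is bonded to the ether oxygen, and the oxygen to an ethyl group. C6 has four bonds and carries no hydrogen. No atom in the reactant or in either product is drawn with a formal charge.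

Breaking C6-N3 and C6-N4 opens the ring and sets N3 and N4 free as one molecule, `[N:3]#[N:4]`, in which N3-N4 rises to a triple bond. The other product is `CCOC[C:6][Cl:1]`, where C6 now bears two bonds, one to Cl1 and one to the methylene carbon. C6-Cl1 is drawn as a single bond on both sides of the arrow. No bond of the ethoxymethyl group stands among those that change.

Geometries from B3LYP-D3(BJ)/def2-SVP; on them electronic energies in the gas phase, barriers from the reactant at its lowest located minimum. -0.8 kcal/mol: by so much this step's barrier moves from B3LYP/def2-SVP, 34.3 kcal/mol, to B3LYP-D3(BJ)/def2-SVP, 33.5 kcal/mol. Of its class 56 steps are computed alike: for them that move has a median of -0.2 kcal/mol, and eight of ten lie between -0.9 kcal/mol and +0.7 kcal/mol: this step lies inside that span. Between B3LYP/def2-SVP and B3LYP-D3(BJ)/def2-SVP the class's median move is small, -0.2 kcal/mol: on a next step of this class computed alike it is the allowance that counts: 0.9 kcal/mol around the barrier at B3LYP/def2-SVP with the median added, as in eight of ten or more of these steps. For this step the sum is 34.1 kcal/mol and the barrier at B3LYP-D3(BJ)/def2-SVP 33.5 kcal/mol: 0.6 kcal/mol apart, within the allowance; without the median added the miss is 0.8 kcal/mol; this step is one of the 56 steps counted.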